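`C=C[N:9]=[N+:1]=[N-:5].CN(C)[CH:4]=[CH2:8]`

Does the barrier of this azide addition stay the same wherever the reaction is run?

Begin with the ring of five atoms at the saddle point, where every bond that changes lies: N9, N1, N5, C4 and C8, in the reaction `C=C[N:9]=[N+:1]=[N-:5].CN(C)[CH:4]=[CH2:8]>>C=C[N:9]1[N:1]=[N:5][C@H:4](N(C)C)[CH2:8]1`.

Take the left-hand partner, `C=C[N:9]=[N+:1]=[N-:5]`. It is a vinyl azide: a chain of three nitrogens, N9, N1 and N5, with the vinyl group on N9. As drawn, N9 is doubly bonded to N1 and N1 is doubly bonded to N5, with a formal plus charge on N1 and a formal minus charge on N5. The vinyl double bond stands unchanged in the product.

The right-hand partner, `[CH2:8]=[CH:4]N(C)C`, is an enamine. C4 carries the dimethylamino group and one hydrogen, C8 is the methylene end, and a double bond joins C4 and C8.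

Now read across to the product, `C=C[N:9]1[CH2:8][C@@H:4](N(C)C)[N:5]=[N:1]1`. N9-C8 forms at one end of the azide chain and N5-C4 forms at the other. The drawn product is thus a five-membered ring of three nitrogens and two carbons, a triazoline. N9-N1 drops to a single bond, and C8-C4 drops to a single bond. N1-N5 is drawn as a double bond on both sides of the arrow. In the product no atom bears a formal charge. The dimethylamino group stands on the carbon bonded to N5, and the methylene carbon is bonded to N9, which still carries the vinyl group. C4 is a stereocentre in the product.

How high does the saddle point stand?

Each number in a solvent rests on single points at the gas-phase geometries, in electronic energy at B3LYP-D3(BJ)/def2-SVP, and is set against the gas phase; the barrier is counted from the complex of the two partners; up to 0.5 kcal/mol counts as about the same.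

For this step the calculation finds a barrier of 21.3 kcal/mol in the gas phase.

Acetonitrile leaves the barrier unchanged to the tenth of a kcal/mol in the conductor-like model and lowers it by 0.6 kcal/mol in SMD: the first counts as about the same as in the gas phase.

Toluene leaves the barrier unchanged to the tenth of a kcal/mol in the conductor-like model and lowers it by 0.7 kcal/mol in SMD: the first counts as about the same as in the gas phase.

Between the two solvents in the conductor-like model the barrier differs by 0.0 kcal/mol, which counts as about the same.

The charges are IAO charges.

The labelled atoms are the azide nitrogens N9, N1 and N5 and the alkene carbons C4 and C8: at them N9-C8 and N5-C4 form, and N9-N1 and C8-C4 drop to single bonds.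

The labelled atoms bear 0.38 e less charge, whatever its sign, at the transition state than at the reactant end of the path.

Of every 100 steps computed alike whose labelled atoms bear over 0.10 e less charge, signs aside, at the transition state, acetonitrile in the conductor-like model lowers the barrier in 31, leaves it about the same in 35 and raises it in 34: this step is one of the 35 with about the same barrier; in SMD acetonitrile lowers this step's barrier.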